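`C=C/[CH:3]=[N+:6](/C)[O-:7].CC[C:2](C)=[CH2:8]`

If the ethyl group on C2 of the alkene is exchanged for an acetamido group, what becomes of the barrier and of the transition state at the top of it?

Begin with what is drawn. The ethyl member is `C=C/[CH:3]=[N+:6](/C)[O-:7].CC[C:2](C)=[CH2:8]>>C=C[C@H:3]1[N:6](C)[O:7][CH2:8][C@@:2]1(C)CC`, and the acetamido member is `C=C/[CH:3]=[N+:6](/C)[O-:7].CC(=O)N[C:2](C)=[CH2:8]>>C=C[C@H:3]1[N:6](C)[O:7][CH2:8][C@@:2]1(C)NC(C)=O`. In each, C3-C2 forms and O7-C8 forms, and the product holds a ring of five atoms: C3, N6, O7, C8 and C2. C2 carries a methyl group and the group that varies. The change therefore sits directly on an atom that gains a bond, while C8 is the methylene end beside it.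

Three things have to be known. How high is each barrier? What does the bond at the changed atom look like at the saddle point? And what of the other new bond?

Take the height first, and fix the terms of any energy: here the level is ωB97M-V/def2-TZVP//B3LYP-D3(BJ)/def2-SVP in the gas phase, energies are told in electronic energy and a barrier is measured from the complex of the two partners, save where something else is named. Going from the ethyl member to the acetamido member raises the barrier in electronic energy above the complex of the two partners at ωB97M-V/def2-TZVP//B3LYP-D3(BJ)/def2-SVP in the gas phase by 1.4 kcal/mol, from 25.2 kcal/mol to 26.6 kcal/mol.

An energy gives no geometry, so the bonds must be examined one at a time. By bond order is meant the Wiberg bond order in the IAO basis, at B3LYP-D3(BJ)/def2-SVP. The changed group stands on C2, and the bond to ask about now is C3-C2. The optimised saddle points show 2.22 Å for C3-C2 and 1.97 Å for O7-C8 at the transition state of the ethyl member. In the acetamido member they show 2.21 Å for C3-C2 and 1.93 Å for O7-C8 at the transition state of the acetamido member. Set side by side, the two members are about the same in the C3-C2 distance, the share of its change in bond order that C3-C2 has made and the share of its change in bond order that O7-C8 has made, all at the transition state.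

What about the distance at the methylene end, then? O7-C8 at the transition state of the acetamido member, 1.93 Å, is shorter than that bond at the transition state of the ethyl member, 1.97 Å.

How evenly do the two new bonds progress in the ethyl member? In the calculation, at the transition state of the ethyl member, O7-C8 and C3-C2 are about equally far along. And where on the path does the saddle point lie? Here the transition state is central in both members.

A sceptic also asks where each path ends. For the two products, the reaction energy in electronic energy between the minima at the two ends of the path at ωB97M-V/def2-TZVP//B3LYP-D3(BJ)/def2-SVP in the gas phase for the acetamido member, -15.7 kcal/mol, is higher than that for the ethyl member, -22.6 kcal/mol.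

A final question remains: how far does the effect hang on the method? The calculation assigns the ethyl member a barrier for the ethyl member of 22.2 kcal/mol in electronic energy above the complex of the two partners at B3LYP-D3(BJ)/def2-SVP in the gas phase. The acetamido member has a barrier for the acetamido member of 24.2 kcal/mol in electronic energy above the complex of the two partners at B3LYP-D3(BJ)/def2-SVP in the gas phase.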